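Student: How high is the barrier of this step, and how far does the number differ from one level of theory to another?

Tutor: Let us begin with the drawing, `Brc1ccc(-[c:5]2ccc[c:1]([O:3][CH2:4][CH:7]=[CH2:9])[cH:2]2)cc1>>Brc1ccc([C:5]2=CC=C[C:1](=[O:3])[C@@H:2]2[CH2:9][CH:7]=[CH2:4])cc1`. On the left, C1 of the benzene ring carries O3, and O3 carries the allyl chain, which runs from the methylene carbon C4 through C7 to the terminal carbon C9. Next to C1 sits C2, a ring carbon with one hydrogen. The other neighbour of C2 is C5, which bears the bromophenyl group. On the right, C2 holds its hydrogen and the chain, now joined through C9, and C1 is a ketone carbon. So C2-C9 forms and O3-C4 breaks. C1-O3 rises to a double bond, C4-C7 rises to a double bond, C7-C9 drops to a single bond, and C2-C1 and C5-C2 drop to single bonds. The step drawn here, read from left to right, is a Claisen-type [3,3]-sigmatropic rearrangement of an allyl vinyl or allyl aryl ether, sulfide or amine.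

The saddle point and the minima on both sides were optimised at B3LYP-D3(BJ)/def2-SVP in gas phase, and every other level is a single point on those geometries. At the saddle point, six of the seven labelled atoms form a ring with a boat shape, and C5-C2, a bond that changes, lies outside it. Several questions stay open. How high is the barrier at that level? What does each other level give on these structures? What energy lies between the two sides? And how far does each barrier stand from the first one?

The level is B3LYP-D3(BJ)/def2-SVP in the gas phase and the energies are given in electronic energy, unless something else is named; a barrier is counted from the reactant at its lowest located minimum. From `C=CCOc1cccc(-c2ccc(Br)cc2)c1` to the saddle point, the calculation finds a 37.1 kcal/mol barrier in electronic energy above the reactant at its lowest located minimum at B3LYP-D3(BJ)/def2-SVP in the gas phase. On the same structures, the series of other levels opens with a 40.9 kcal/mol barrier in electronic energy above the reactant at its lowest located minimum at B3LYP/def2-SVP//B3LYP-D3(BJ)/def2-SVP in the gas phase. Then comes a 34.9 kcal/mol barrier in electronic energy above the reactant at its lowest located minimum at B3LYP-D3(BJ)/def2-TZVP//B3LYP-D3(BJ)/def2-SVP in the gas phase. The saddle point also carries a 41.0 kcal/mol barrier in electronic energy above the reactant at its lowest located minimum at PBE0-D3(BJ)/def2-SVP//B3LYP-D3(BJ)/def2-SVP in the gas phase. Next stands a 39.2 kcal/mol barrier in electronic energy above the reactant at its lowest located minimum at PBE0-D3(BJ)/def2-TZVP//B3LYP-D3(BJ)/def2-SVP in the gas phase. The series closes with a 46.1 kcal/mol barrier in electronic energy above the reactant at its lowest located minimum at M06-2X/def2-TZVP//B3LYP-D3(BJ)/def2-SVP in the gas phase.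

Now the two sides of the step, `C=CCOc1cccc(-c2ccc(Br)cc2)c1` and `C=CC[C@H]1C(=O)C=CC=C1c1ccc(Br)cc1`. Here the calculation has a 9.0 kcal/mol reaction energy in electronic energy between the separate, relaxed molecules of the two sides at B3LYP-D3(BJ)/def2-SVP in the gas phase, and beside it a 12.6 kcal/mol reaction energy in electronic energy between the separate, relaxed molecules of the two sides at B3LYP/def2-SVP//B3LYP-D3(BJ)/def2-SVP in the gas phase. The next pair is an 8.2 kcal/mol reaction energy in electronic energy between the separate, relaxed molecules of the two sides at B3LYP-D3(BJ)/def2-TZVP//B3LYP-D3(BJ)/def2-SVP in the gas phase and a 9.0 kcal/mol reaction energy in electronic energy between the separate, relaxed molecules of the two sides at PBE0-D3(BJ)/def2-SVP//B3LYP-D3(BJ)/def2-SVP in the gas phase. The remaining pair is an 8.7 kcal/mol reaction energy in electronic energy between the separate, relaxed molecules of the two sides at PBE0-D3(BJ)/def2-TZVP//B3LYP-D3(BJ)/def2-SVP in the gas phase and an 11.8 kcal/mol reaction energy in electronic energy between the separate, relaxed molecules of the two sides at M06-2X/def2-TZVP//B3LYP-D3(BJ)/def2-SVP in the gas phase.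

Each barrier can now be set against the one at the geometry's own level. What does the dispersion term do to the barrier? At B3LYP-D3(BJ)/def2-SVP, in electronic energy, the D3(BJ) dispersion term lowers the barrier, counted from the reactant at its lowest located minimum, by 3.9 kcal/mol. And the other levels, in the same order? Going from B3LYP-D3(BJ)/def2-SVP to B3LYP-D3(BJ)/def2-TZVP//B3LYP-D3(BJ)/def2-SVP, in electronic energy in the gas phase, lowers the barrier, counted from the reactant at its lowest located minimum, by 2.1 kcal/mol. Next, going from B3LYP-D3(BJ)/def2-SVP to PBE0-D3(BJ)/def2-SVP//B3LYP-D3(BJ)/def2-SVP, in electronic energy in the gas phase, raises the barrier, counted from the reactant at its lowest located minimum, by 3.9 kcal/mol. Then, going from B3LYP-D3(BJ)/def2-SVP to PBE0-D3(BJ)/def2-TZVP//B3LYP-D3(BJ)/def2-SVP, in electronic energy in the gas phase, raises the barrier, counted from the reactant at its lowest located minimum, by 2.2 kcal/mol. Closing the series, going from B3LYP-D3(BJ)/def2-SVP to M06-2X/def2-TZVP//B3LYP-D3(BJ)/def2-SVP, in electronic energy in the gas phase, raises the barrier, counted from the reactant at its lowest located minimum, by 9.1 kcal/mol.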